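In the step `C[N-:1][N+:9]#[C:4]C(F)(F)F.CCC[C:7](C)=[CH2:3]>>CCC[C@:7]1(C)[C:4](C(F)(F)F)=[N:9][N:1](C)[CH2:3]1`, the drawing places a methyl group and the formal negative charge on N1, the formal positive charge on N9, and the trifluoromethyl group on C4, which is triply bonded to N9. In the other molecule, C3 is a methylene end, and C7, doubly bonded to it, carries a methyl group and a propyl chain. The step drawn here, read from left to right, is a 1,3-dipolar cycloaddition of a nitrile imine to an alkene.

Two bonds form: C4-C7 joins the carbon bearing the trifluoromethyl group to the carbon bearing the methyl and propyl groups, and N1-C3 joins the methylated nitrogen to the methylene end. C4-N9 drops to a double bond and C7-C3 drops to a single bond. The product has a five-membered ring made of C7, C4, N9, N1 and C3, and C7 now has four carbon neighbours. At the saddle point, the reacting atoms form a ring of five atoms.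

The saddle point and the minima on both sides were optimised at B3LYP-D3(BJ)/def2-SVP in the gas phase, and each other level here is a single point on those structures. How high is the barrier at each level? How far does each number stand from the one at the geometry's own level?

For the energies that answer these questions, the level is B3LYP-D3(BJ)/def2-SVP in the gas phase, the energies are given in electronic energy and a barrier is counted from the separated molecules, unless something else is named. On its optimised structures, the step has a barrier of 3.4 kcal/mol above the separated molecules, in electronic energy at B3LYP-D3(BJ)/def2-SVP in the gas phase. A single point on those structures returns a barrier of 10.0 kcal/mol above the separated molecules, in electronic energy at B3LYP/6-31G(d)//B3LYP-D3(BJ)/def2-SVP in the gas phase. The remaining single point returns a barrier of 7.3 kcal/mol above the separated molecules, in electronic energy at PBE0-D3(BJ)/def2-TZVP//B3LYP-D3(BJ)/def2-SVP in the gas phase.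

Now the two ends of the path, with the ring closed on the product side. The calculation arrives at a reaction energy of -69.4 kcal/mol between the separate, relaxed molecules of the two sides, in electronic energy at B3LYP-D3(BJ)/def2-SVP in the gas phase. The first single point brings a reaction energy of -60.7 kcal/mol between the separate, relaxed molecules of the two sides, in electronic energy at B3LYP/6-31G(d)//B3LYP-D3(BJ)/def2-SVP in the gas phase. The second brings a reaction energy of -70.4 kcal/mol between the separate, relaxed molecules of the two sides, in electronic energy at PBE0-D3(BJ)/def2-TZVP//B3LYP-D3(BJ)/def2-SVP in the gas phase.

What separates each single-point barrier from the barrier at the geometry's own level? Going from B3LYP-D3(BJ)/def2-SVP to B3LYP/6-31G(d)//B3LYP-D3(BJ)/def2-SVP, in electronic energy in the gas phase, raises the barrier, counted from the separated molecules, by 6.6 kcal/mol. Taking the other single point, going from B3LYP-D3(BJ)/def2-SVP to PBE0-D3(BJ)/def2-TZVP//B3LYP-D3(BJ)/def2-SVP, in electronic energy in the gas phase, raises the barrier, counted from the separated molecules, by 3.9 kcal/mol.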